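Which groups sit on or next to the reacting atoms of `C[N+:1]([CH-:4][C:7](C1CCC1)=[CH2:9])=[CH2:6]>>C[N:1]1[CH:4]=[C:7](C2CCC2)[CH2:9][CH2:6]1`? On the left-hand side, N1 carries a methyl group and a positive formal charge, and its two other neighbours are C4 and C6. C6 is a methylene end, joined to N1 by a double bond, and it bears two hydrogens and no other group. C4 carries one hydrogen and the negative formal charge, and its carbon neighbour is C7. C7 bears the cyclobutyl group and is joined by a double bond to C9, a second methylene end. The cyclobutyl group is a four-membered carbon ring, attached through one of its ring carbons. The substituents on the reacting chain are therefore two: the methyl group on N1 and the cyclobutyl group on C7. Every other position on the chain holds hydrogen.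

As drawn, from left to right, this step is a 1,5-electrocyclisation of a C-vinyl azomethine ylide.

How are the reacting atoms strung? They form one open chain of five atoms, running C6, N1, C4, C7, C9, with a methylene end at either terminus. The nitrogen stands inside the chain, and the cyclobutyl group stands on the atom next to one terminus.

Which bonds change between the two structures? The two termini become bonded: C6-C9 forms, and it is the one new bond of the step. Nothing breaks as drawn. N1-C6 drops to a single bond. C7-C9 drops to a single bond. C4-C7 rises to a double bond.

What does the product look like? It carries no formal charges, and it contains a five-membered ring with one nitrogen in it. Going round that ring from the nitrogen, one meets N1, C4, C7, C9 and C6, and then N1 again. The methyl group is still on N1, and the cyclobutyl group is still on C7. C4 keeps its one hydrogen and is now double-bonded to C7. C9 and C6 are both ring methylene units, each with two hydrogens. The bonds to the methyl group and to the cyclobutyl group are unchanged as drawn.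

A bond's progress is the share made of its change in Wiberg bond order from end to end of the path; the energies, electronic, in the gas phase, at B3LYP-D3(BJ)/def2-SVP, count from the minimum at the reactant end of the path. This step's barrier is 10.3 kcal/mol and its reaction energy -39.6 kcal/mol. The saddle point in numbers: C6-C9 2.48 Å (bond order 0.43). The forming bond has come 32% of its way at the saddle point; the 95 steps of its class computed alike show a median of 31%, eight of ten between 30% and 33%: this step lies at the upper edge of that span, within a point of its end. Up to a reaction energy of -40.9 kcal/mol, their median, these steps make up the more downhill half, with saddle points at a median of 31%; the other half at 32%: within a point of each other: in this class the two halves do not part; this step is of the less downhill half. Three classes computed alike, in the order of their median reaction energies, each with that median and with the median of how far the bonds have come at its saddle points: this step's class, 95 steps: -40.9 kcal/mol, 31%; a Diels-Alder reaction of a 2-pyrone with an alkyne, 157 steps: -31.9 kcal/mol, 33%; an uncatalysed transfer of two hydrogens from an alcohol to an imine, 76 steps: +3.8 kcal/mol, 52%. On a next step of this step's class allow for 2 points to either side of the class's median: eight of ten or more of its steps lie within that.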